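How do I follow this reaction along its path, from the two starting molecules to the ring?

Let us begin at the reactant end, with the reaction as drawn, each reacting atom carrying its label: `[CH2:3]=[NH+:8][CH2-:1].CC(C)(C)OC[C:7]#[CH:9]>>CC(C)(C)OC[C:7]1=[CH:9][CH2:3][NH:8][CH2:1]1`. The step drawn here, read from left to right, is a 1,3-dipolar cycloaddition of an azomethine ylide to an alkyne.

Take the left side slowly. In `[CH2:3]=[NH+:8][CH2-:1]` a chain of three heavy atoms runs C3, N8, C1. C3 is doubly bonded to N8, which bears a formal positive charge, and C1 is singly bonded to N8 and bears a formal negative charge. In `CC(C)(C)OC[C:7]#[CH:9]` C7 and C9 share the triple bond. C9 is the terminal carbon with its one hydrogen, and C7 carries the methylene group that leads through an oxygen to the tert-butyl group.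

Now the right side, `CC(C)(C)OC[C:7]1=[CH:9][CH2:3][NH:8][CH2:1]1`. C3 is bonded to C9 and C1 is bonded to C7, so a ring closes. That ring has five atoms: C1, C7, C9, C3 and N8. Two bonds form, C3-C9 and C1-C7. C3-N8 drops to a single bond. C9-C7 is drawn triple on the left and double on the right. N8 and C1 carry no formal charge on the right. C3 and C1 each have two hydrogens on both sides, and N8 has its one hydrogen on both sides.

Two conventions come in here. Here the level is B3LYP-D3(BJ)/def2-SVP in the gas phase, energies are told in electronic energy and a barrier is measured from the complex of the two partners, save where something else is named. Also, charges are IAO charges and bond orders are Wiberg bond orders in the IAO basis.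

Where on the path does the transition state lie? The transition state is reached at 23% of the stretch of the path in which the bonds change. Watch C3-C9 and C1-C7 there: the point at 23% of the stretch of the path in which the bonds change has an electronic energy at B3LYP-D3(BJ)/def2-SVP in the gas phase of 2.3 kcal/mol above the complex of the two partners, with 2.51 Å for C3-C9 (bond order 0.20), 2.55 Å for C1-C7 (0.18). The climb to the transition state is a barrier of 2.3 kcal/mol above the complex of the two partners, in electronic energy at B3LYP-D3(BJ)/def2-SVP in the gas phase. Beside it stands a barrier of 3.1 kcal/mol above the complex of the two partners, in electronic energy at ωB97M-V/def2-TZVP//B3LYP-D3(BJ)/def2-SVP in the gas phase.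

How far have the two forming bonds come at the transition state? Early or late is judged here by the bond orders: on average the two forming bonds have come 17% of their way at the transition state (early under 40%, late over 60%), which makes it early; the place on the way, in per cent of the stretch, is a second measure.

Do C3-C9 and C1-C7 change together, or one after the other? Along the path C3-C9 and C1-C7 change together. Bond by bond, C3-C9 has made half of its change by 48% of the stretch of the path in which the bonds change, and C1-C7 has made half of its change by 51% of that stretch. The path has a single stage.

Now read C3-C9 and C1-C7 again: the point at 97% of the stretch of the path in which the bonds change has an electronic energy at B3LYP-D3(BJ)/def2-SVP in the gas phase of 63.4 kcal/mol below the complex of the two partners, with 1.62 Å for C3-C9 (bond order 0.97), 1.65 Å for C1-C7 (0.93). At 97% of that stretch the path is not yet at its end: the energy there lies 16.8 kcal/mol above the minimum at the product end of the path. For the whole step the calculation finds a reaction energy that comes to -80.2 kcal/mol between the minima at the two ends of the path, in electronic energy at B3LYP-D3(BJ)/def2-SVP in the gas phase.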